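`CC(C)(C)[C@:4]1(F)[CH:3]=[CH:8][C:1]1=O`

When C1-C4 opens in this ring, which geometry of the new C3-C4 double bond comes with the lower barrier?

Start from the drawing: `CC(C)(C)[C@:4]1(F)[CH:3]=[CH:8][C:1]1=O>>CC(C)(C)/[C:4](F)=[CH:3]/[CH:8]=[C:1]=O`. The ring has four atoms: C1, the carbonyl carbon; C8 and C3, joined by the ring double bond; and C4, which carries a fluorine and a tert-butyl group. C1-C4 breaks, and it is the one bond drawn as lost. C8-C3 drops to a single bond. C3-C4 rises to a double bond. C1-C8 rises to a double bond too, and the open chain ends in a ketene, with C1 double-bonded to both C8 and the oxygen.

Now the second drawing: `CC(C)(C)[C@@:4]1(F)[CH:3]=[CH:8][C:1]1=O>>CC(C)(C)/[C:4](F)=[CH:3]\[CH:8]=[C:1]=O`. Same atoms, same bond changes. The stereo mark at C4 is flipped, giving the mirror image of the first reactant, but the hand is arbitrary: either enantiomer can take either path. On this path the product comes out with the other arrangement at C3-C4. In `CC(C)(C)/[C:4](F)=[CH:3]/[CH:8]=[C:1]=O`, the Z-alkene, the fluorine and C8 stand on the same side of C3-C4. In `CC(C)(C)/[C:4](F)=[CH:3]\[CH:8]=[C:1]=O`, the E-alkene, the tert-butyl group and C8 stand on the same side. Note to self: the bond list alone tells these two apart in no way, and the names of the paths come from the drawn product.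

Three questions, then. How far has C1-C4 gone at each transition state, and do the two paths differ there? How high is each barrier? Where does each product lie relative to its reactant?

Take the transition states, with C1-C4 as the bond to watch. By bond order is meant the Wiberg bond order in the IAO basis, at B3LYP-D3(BJ)/def2-SVP. Setting the two saddle points next to each other, the two paths are about the same in the C1-C4 distance and the share of its change in bond order that C1-C4 has made, all at the transition state.

That leaves the barriers and the reaction energies to put side by side. Energies enter here, and the level is ωB97M-V/def2-TZVP//B3LYP-D3(BJ)/def2-SVP in the gas phase, the energies are given in electronic energy and a barrier is counted from the reactant at its lowest located minimum, unless something else is named. On the barrier question, going from the E-alkene path to the Z-alkene path raises the barrier in electronic energy above the reactant at its lowest located minimum at ωB97M-V/def2-TZVP//B3LYP-D3(BJ)/def2-SVP in the gas phase by 7.7 kcal/mol, from 30.2 kcal/mol to 37.9 kcal/mol. The E-alkene path is favoured over the Z-alkene path, of the paths computed.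

On to the two ends of each path. The products are two different alkenes, and each path has a reaction energy of its own. Comparing them, the reaction energy in electronic energy between the reactant and the product, each at its lowest located minimum at ωB97M-V/def2-TZVP//B3LYP-D3(BJ)/def2-SVP in the gas phase on the Z-alkene path, -4.1 kcal/mol, is lower than that on the E-alkene path, 1.0 kcal/mol.

One further pair belongs beside the gap in the barriers, for reading the two methods against each other: the barrier in electronic energy above the reactant at its lowest located minimum at B3LYP-D3(BJ)/def2-SVP in the gas phase on the E-alkene path, 26.4 kcal/mol, is lower than that on the Z-alkene path, 34.3 kcal/mol.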